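Question: when `[O-:5][N+:4]#[C:9]Cl` adds across the carbon-carbon double bond of `[CH2:3]=[CH:8]C(=O)Oc1ccccc1`, which of the two orientations has the lower barrier, and what do the two transition states look like?

In the first molecule a chlorine sits on C9, C9 is joined to N4, and N4 carries O5, with a formal positive charge on N4 and a formal negative charge on O5. In the second molecule C8 carries the phenyl ester group and one hydrogen, and its double-bond partner C3 is a bare methylene end. Each molecule offers two reacting ends, and these can meet in two ways.

On the substituted carbon at carbon path, C9-C8 and O5-C3 form, giving `O=C(Oc1ccccc1)[C@@H:8]1[CH2:3][O:5][N:4]=[C:9]1Cl`, a ring of five atoms in which the ester-bearing carbon is bonded to the chlorine-bearing carbon. On the substituted carbon at oxygen path, C9-C3 and O5-C8 form, giving `O=C(Oc1ccccc1)[C@@H:8]1[CH2:3][C:9](Cl)=[N:4][O:5]1`, a ring of five atoms in which the ester-bearing carbon is bonded to the ring oxygen. In both, two bonds form, C8-C3 drops to a single bond and C9-N4 drops to a double bond.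

The forecaster assumed that the chlorine-bearing molecule would be electron-poor at carbon and nucleophilic at oxygen. It reasoned that the ester group would draw density from the alkene and leave C3 as the poorer site. It also reasoned that the largest coefficient of the low-lying empty orbital should sit at C3. On those premises the orbital match pairs the nucleophilic O5 with C3, but the forecaster mistakenly took it to put C9 on C3 and O5 on C8. In the rival orientation two substituted atoms would have to meet, with the ester group forced close to the chlorine. The slender O5 would reach C8 with less trouble. The forecaster expected that the substituted carbon at oxygen path would have the lower barrier.

What follows is electronic energy at ωB97M-V/def2-TZVP on geometries from B3LYP-D3(BJ)/def2-SVP in the gas phase wherever nothing else is named, with each barrier counted from the separated molecules. The blind forecast that the substituted carbon at oxygen path would have the lower barrier does not hold: the barrier in electronic energy above the separated molecules at ωB97M-V/def2-TZVP//B3LYP-D3(BJ)/def2-SVP in the gas phase on the substituted carbon at oxygen path, 5.2 kcal/mol, and that on the substituted carbon at carbon path, 5.9 kcal/mol, are about the same. Side by side, the barrier in electronic energy above the separated molecules at ωB97M-V/def2-TZVP//B3LYP-D3(BJ)/def2-SVP in the gas phase of the substituted carbon at carbon path and that of the substituted carbon at oxygen path lie 0.7 kcal/mol apart, which counts as about the same. The substituted carbon at oxygen path and the substituted carbon at carbon path lie too close to name a winner.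

Now the transition states. At each one the reacting atoms form a ring of five atoms, and the ester carbonyl group is s-cis to the reacting C8-C3 double bond. The bond orders are of Wiberg's kind, in the IAO basis and the charges are IAO charges, at B3LYP-D3(BJ)/def2-SVP. The transition state is early in both paths. The forming bonds come one path at a time. C9-C8 has covered 24% of the way to its product bond order at the transition state of the substituted carbon at carbon path, and O5-C3 has covered 26% of the way to its product bond order. O5-C3 and C9-C8 are about equally far along at the transition state of the substituted carbon at carbon path. On the rival path, C9-C3 has covered 26% of the way to its product bond order at the transition state of the substituted carbon at oxygen path, and O5-C8 has covered 17% of the way to its product bond order.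

Among the charges, the two paths are about the same in the charge on C9 and the charge on O5, all at the transition state. The two alkene carbons come next. The substituted carbon at carbon path has a charge of -0.21 e on C8 at the transition state of the substituted carbon at carbon path and a charge of -0.21 e on C3. The substituted carbon at oxygen path has a charge of -0.17 e on C8 at the transition state of the substituted carbon at oxygen path and a charge of -0.26 e on C3.

The two products remain. For the overall step, the reaction energy in electronic energy between the separate, relaxed molecules of the two sides at ωB97M-V/def2-TZVP//B3LYP-D3(BJ)/def2-SVP in the gas phase on the substituted carbon at oxygen path, -58.1 kcal/mol, and that on the substituted carbon at carbon path, -58.1 kcal/mol, are about the same. A second pair of barriers comes from the calculation that supplied the geometries: the barrier in electronic energy above the separated molecules at B3LYP-D3(BJ)/def2-SVP in the gas phase on the substituted carbon at oxygen path, 1.0 kcal/mol, and that on the substituted carbon at carbon path, 2.0 kcal/mol, are about the same.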